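`C/[CH:4]=[CH:2]/[CH2:8][O:5]/[CH:3]=[CH:1]/Cc1ccccc1`

The forecaster thought at once of the chain of atoms that runs from C1 through O5 to C4. The step in question is `C/[CH:4]=[CH:2]/[CH2:8][O:5]/[CH:3]=[CH:1]/Cc1ccccc1>>C[C@@H:4]([CH:2]=[CH2:8])[C@H:1](Cc1ccccc1)[CH:3]=[O:5]`. The step drawn here, read from left to right, is a Claisen-type [3,3]-sigmatropic rearrangement of an allyl vinyl or allyl aryl ether, sulfide or amine. On the left, O5 joins the vinyl carbon C3 to the allylic carbon C8, C1 carries a benzyl group and C4 carries a methyl group. C1-C4 forms and O5-C8 breaks. C3-O5 and C8-C2 each rise to a double bond, while C1-C3 and C2-C4 each drop to a single bond. The path in question is the boat: at the saddle point, the six atoms of the ring in which the bonds form and break lie roughly as in the boat form of cyclohexane, not as in its chair form.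

The forecaster expected the boat to suffer from eclipsing along the partly made and partly broken bonds. It reasoned that the two central atoms C2 and C3 would repel each other through space. The methyl group on C4 and the benzyl group on C1 should make matters a little worse, since the new bond would close between two carbons that each carry a group. Against this the forecaster reasoned that the allylic breaking bond and carbonyl character arriving early at the oxygen would restrain the barrier. The forecaster judged these factors against each other and settled on one figure for the electronic barrier.

For the geometry the forecaster pictured a ring in which the forming bond would be longer than the breaking one. It reasoned that carbon-oxygen bonds are shorter and that the oxygen end should break somewhat ahead of the carbon end. Substituents at both termini should stretch the forming bond further, and the boat should be looser than the chair. Each of the two bonds was thought to be roughly midway through its change, so the transition state should sit centrally between reactant and product.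

The energies come next. In this account, here the level is ωB97M-V/def2-TZVP//B3LYP-D3(BJ)/def2-SVP in the gas phase, energies are told in electronic energy and a barrier is measured from the reactant at its lowest located minimum, save where something else is named. Across the whole step the calculation records a -15.5 kcal/mol reaction energy between the reactant and the product, each at its lowest located minimum, in electronic energy at ωB97M-V/def2-TZVP//B3LYP-D3(BJ)/def2-SVP in the gas phase. The climb to the saddle point comes to a barrier of 37.1 kcal/mol above the reactant at its lowest located minimum, in electronic energy at ωB97M-V/def2-TZVP//B3LYP-D3(BJ)/def2-SVP in the gas phase. The blind forecast of 33.0 kcal/mol for the barrier in electronic energy above the reactant at its lowest located minimum at ωB97M-V/def2-TZVP//B3LYP-D3(BJ)/def2-SVP in the gas phase came out 4.1 kcal/mol too low.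

The geometry of that saddle point is a true first-order one, with a single imaginary frequency of 349i cm-1. The bond to the oxygen opens with O5-C8 measuring 1.42 Å at the reactant end of the path and then shows O5-C8 measuring 2.07 Å at the transition state. The forecast of 1.95 Å for O5-C8 came out 0.12 Å too short, which counts as a hit. The carbon-carbon partner has C1-C4 measuring 2.47 Å, and the structure at the other end of the step has C1-C4 measuring 1.56 Å at the product end of the path. The blind forecast of 2.30 Å for C1-C4 at the transition state came out 0.17 Å too short.

The remaining question is where the saddle point stands along the path. For the terms used from here on, charges are IAO charges and bond orders are Wiberg bond orders in the IAO basis, at B3LYP-D3(BJ)/def2-SVP. The two bonds of the drawing appear as C1-C4 with a bond order of 0.28 at the transition state and O5-C8 with a bond order of 0.32. Elsewhere in the ring the optimised structure has C3-O5 with a bond order of 1.47 and C8-C2 with a bond order of 1.48. Beside these stand C1-C3 with a bond order of 1.45 and C2-C4 with a bond order of 1.47. C1-C4 stands at 29% of its change in bond order, and O5-C8 stands at 66% of its change in bond order. Against the guess that each would be roughly midway, the forming bond falls short of that point and the breaking bond lies past it. O5-C8 is further along than C1-C4 at the transition state. Of the stretching of the two forming and breaking bonds in the imaginary mode, O5-C8 makes up 63%. The pair shows a synchronicity of 0.61 at the transition state. On average the two forming and breaking bonds stand at 48% of their change in bond order at the transition state. On the position of the saddle point, the blind forecast that the transition state would be central holds: this is a central transition state.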